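Notes to self, starting from the groups at the reacting atoms in `C[n:9]1[n:1][n:4][c:6](-c2ccccc2C2CCC2)[n:7]1>>C[N-:9][N+:7]#[C:6]c1ccccc1C1CCC1.[N:1]#[N:4]`: N9 carries a methyl group, and C6 carries a benzene ring, which has a cyclobutyl group on the ring carbon next to the one bonded to C6.

As drawn, from left to right, this step is a loss of dinitrogen from a 2-substituted tetrazole to a nitrile imine.

The reactant `C[n:9]1[n:1][n:4][c:6](-c2ccccc2C2CCC2)[n:7]1` is the tetrazole, a five-membered ring of four nitrogens and one carbon. Going round it, N9 is bonded to N1 and N7, N1 is bonded to N4, and C6 is bonded to N4 and N7. The ring as drawn carries no formal charge.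

The right side has two separate molecules. The first, `C[N-:9][N+:7]#[C:6]c1ccccc1C1CCC1`, is the nitrile imine, an open chain that runs from the benzene ring through C6 and N7 to N9. N9 bears a formal negative charge and N7 a formal positive charge, which leaves this molecule neutral overall. The second, `[N:1]#[N:4]`, is dinitrogen, made up of N1 and N4.

Two bonds break: C6-N4 and N9-N1. These two breaks open the ring at two places and divide its five atoms between the two products: C6, N7 and N9 in one molecule, N1 and N4 in the other. The drawing has no bond between a pair of atoms that were unbonded in the tetrazole. C6-N7 and N1-N4 are both ring bonds on the left and are drawn as triple bonds on the right.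

Both levels are run on one set of geometries, from B3LYP-D3(BJ)/def2-SVP; electronic energies in the gas phase are used throughout; a reaction energy is the difference between the separate, relaxed molecules of the two sides.

At B3LYP-D3(BJ)/def2-SVP this step's reaction energy is 24.7 kcal/mol; at B3LYP-D3(BJ)/def2-TZVP it is 17.1 kcal/mol, a shift of -7.6 kcal/mol.

For this class (274 counted steps), the median shift is -7.1 kcal/mol and eight of ten fall between -7.6 kcal/mol and -6.4 kcal/mol; this step is among those counted and lies at the lower end of that span.

On a further step of the class, the estimate of the reaction energy at B3LYP-D3(BJ)/def2-TZVP is the value at B3LYP-D3(BJ)/def2-SVP less 7.1 kcal/mol, allowing 0.7 kcal/mol (how far that span reaches from its median); what the margin covers is the shift's spread among the counted steps, not the error of either level.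

For this step the rule yields 24.7 kcal/mol less 7.1 kcal/mol, that is 17.6 kcal/mol, where B3LYP-D3(BJ)/def2-TZVP gives 17.1 kcal/mol; the two values lie 0.5 kcal/mol apart, inside the margin.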